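A four-membered ring that splits into two pieces: that was what the forecaster thought on seeing `C[CH:4]1[CH2:7][NH:2][CH:8]1N`. I read the drawing for myself. The ring holds C4, C7, N2 and C8. C4 bears a methyl group. C8 bears an amino group. The products are `C/[CH:4]=[CH:8]/N` and `[NH:2]=[CH2:7]`. So C4-C7 breaks and C8-N2 breaks. C8-C4 rises to a double bond, and C7-N2 rises to a double bond. The four reacting atoms are the ring itself.

Now the forecast, kept apart from my own reading. The forecaster reasoned that a face-to-face splitting of such a ring is orbitally disfavoured. It reasoned that the two breaking bonds would therefore not stretch evenly. The forecaster pictured the amino nitrogen on C8 feeding electrons toward C8 as C8-N2 lengthens, while the ring nitrogen would take the electron pair. C8-N2 was therefore expected to be the longer of the two breaking bonds at the saddle point. C4-C7 should be stretched as well, in the forecaster's view to a smaller extent. The methyl group on C4 was expected to help little. The forecaster judged that opening the ring and the amino group would both reduce the cost, but that the barrier would remain high for a splitting of this kind. It reasoned that the products would lie above the reactant, and that much bonding would have to change before the new double bonds could form. The forecaster concluded that the transition state would be late.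

I turn to the calculation, geometry before energy. The saddle point shows C4-C7 at 1.79 Å and C8-N2 at 2.42 Å at the transition state. I want to know how much bonding is left in each. A word on the measures: the bond orders are of Wiberg's kind, in the IAO basis and the charges are IAO charges, at B3LYP-D3(BJ)/def2-SVP on the data set's geometries. The calculation gives a C4-C7 bond order of 0.62 at the transition state and a C8-N2 bond order of 0.17. On how far each has come: C4-C7 stands at 37% of its change in bond order, and C8-N2 stands at 82% of its change in bond order. On the pair as a whole: the two breaking bonds have made 60% of their change in bond order on average. For the two bonds that become double, the calculation gives a C8-C4 bond order of 1.11 and a C7-N2 bond order of 1.29. The charges there come out as 0.18 e on C8 and -0.77 e on N2.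

Now the heights. The convention comes before any of them: what follows is electronic energy at B3LYP-D3/TZVP in the gas phase wherever nothing else is named, with each barrier counted from the reactant as the data set optimised it on its own. The energies are the RGD1 data set's own, at B3LYP-D3/TZVP; the set assigned the saddle point to this reaction with a trained classifier and reports no path followed from it at a DFT level; bond orders and charges are ours, at B3LYP-D3(BJ)/def2-SVP on the data set's geometries. For the forward climb the calculation gives a 59.2 kcal/mol barrier in electronic energy at B3LYP-D3/TZVP in the gas phase (above the reactant as the data set optimised it on its own). For the balance of the two sides it gives a reaction energy in electronic energy at B3LYP-D3/TZVP in the gas phase (between the molecules of the two sides, each as the data set optimised it on its own) that comes to 9.2 kcal/mol. For the way back it gives a reverse barrier of 50.0 kcal/mol in electronic energy at B3LYP-D3/TZVP in the gas phase (above the separate products, each as the data set optimised it on its own).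

I go through the verdicts item by item. On the carbon-carbon bond that breaks: the blind forecast of 2.05 Å for C4-C7 at the transition state came out 0.26 Å too long. On the carbon-nitrogen bond that breaks: the forecast of 2.25 Å for C8-N2 came out 0.17 Å too short. On the position of the saddle point: the blind forecast that the transition state would be late does not hold: this is a central transition state. On the height: the blind forecast of 52.0 kcal/mol for the barrier in electronic energy at B3LYP-D3/TZVP in the gas phase (above the reactant as the data set optimised it on its own) came out 7.2 kcal/mol too low.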